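In `CC(=O)[N:9]=[S@:7](c1ccccc1)[CH2:6][C:2](C)=[CH2:4]>>CC(=O)[N:9]([CH2:4][C:2](C)=[CH2:6])[S:7]c1ccccc1`, S7 on the left carries a phenyl ring, a double bond to N9 and the methylene C6, and N9 bears an acetyl group. C6 is joined to C2, which bears a methyl group and a double bond to the terminal methylene C4. On the right, N9 holds three groups: the acetyl group, S7 with its phenyl ring, and C4. C6 is now the terminal methylene.

Which bonds must change? C4-N9 forms and C6-S7 breaks. C2-C6 rises to a double bond, and C4-C2 and S7-N9 each drop to a single bond. The step drawn here, read from left to right, is a [2,3] rearrangement of an allyl sulfilimine to an N-allyl sulfenamide.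

The saddle point and the minima on both sides were optimised at B3LYP-D3(BJ)/def2-SVP in gas phase, and the other levels here are single points on those structures. How high is the barrier at the level of the structures themselves? Unless something else is named, barriers are counted from the reactant at its lowest located minimum and given in electronic energy, in the gas phase, at B3LYP-D3(BJ)/def2-SVP. The calculation finds an 11.3 kcal/mol barrier in electronic energy above the reactant at its lowest located minimum at B3LYP-D3(BJ)/def2-SVP in the gas phase.

What do the single points give for this same saddle point? The first of them comes to a 13.6 kcal/mol barrier in electronic energy above the reactant at its lowest located minimum at B3LYP/def2-SVP//B3LYP-D3(BJ)/def2-SVP in the gas phase. The second, with the other functional, comes to a 15.2 kcal/mol barrier in electronic energy above the reactant at its lowest located minimum at PBE0-D3(BJ)/def2-SVP//B3LYP-D3(BJ)/def2-SVP in the gas phase. That functional in the other basis set gives a 19.3 kcal/mol barrier in electronic energy above the reactant at its lowest located minimum at PBE0-D3(BJ)/def2-TZVP//B3LYP-D3(BJ)/def2-SVP in the gas phase.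

Where does the product lie against the reactant at each level? The level of the structures gives a -30.2 kcal/mol reaction energy in electronic energy between the reactant and the product, each at its lowest located minimum at B3LYP-D3(BJ)/def2-SVP in the gas phase. The first single point gives a -28.5 kcal/mol reaction energy in electronic energy between the reactant and the product, each at its lowest located minimum at B3LYP/def2-SVP//B3LYP-D3(BJ)/def2-SVP in the gas phase. The second comes to a -29.8 kcal/mol reaction energy in electronic energy between the reactant and the product, each at its lowest located minimum at PBE0-D3(BJ)/def2-SVP//B3LYP-D3(BJ)/def2-SVP in the gas phase. The third comes to a -20.9 kcal/mol reaction energy in electronic energy between the reactant and the product, each at its lowest located minimum at PBE0-D3(BJ)/def2-TZVP//B3LYP-D3(BJ)/def2-SVP in the gas phase.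

How far does each barrier stand from the one at the level of the structures? For the dispersion term alone, at B3LYP-D3(BJ)/def2-SVP, in electronic energy, the D3(BJ) dispersion term lowers the barrier, counted from the reactant at its lowest located minimum, by 2.3 kcal/mol. For the second single point, set against B3LYP-D3(BJ)/def2-SVP, PBE0-D3(BJ)/def2-SVP//B3LYP-D3(BJ)/def2-SVP raises the barrier, counted from the reactant at its lowest located minimum, by 3.9 kcal/mol; both barriers are in electronic energy in the gas phase. For the third single point, set against B3LYP-D3(BJ)/def2-SVP, PBE0-D3(BJ)/def2-TZVP//B3LYP-D3(BJ)/def2-SVP raises the barrier, counted from the reactant at its lowest located minimum, by 8.0 kcal/mol; both barriers are in electronic energy in the gas phase.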